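`CC(=O)c1ccc([C:4]#[N+:6][N-:9][CH:8]=[CH2:1])cc1`

Which bonds have to be made and broken, among C4-C1, N9-C8, C4-N6, C8-C1 and N9-N6, in `CC(=O)c1ccc([C:4]#[N+:6][N-:9][CH:8]=[CH2:1])cc1>>CC(=O)c1ccc([C:4]2=[N:6][N:9]=[CH:8][CH2:1]2)cc1`?

As drawn, from left to right, this step is a 1,5-electrocyclisation of an N-vinyl nitrile imine.

What is the reactant? It is a neutral molecule that carries two formal charges, a plus on N6 and a minus on N9. Five atoms form an open chain in it. C4 is triply bonded to N6, N6 is singly bonded to N9, N9 is singly bonded to C8, and C8 is doubly bonded to C1. C4 and C1 are the two ends of this chain.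

What sits on these five atoms? C4 carries a benzene ring, and that ring bears an acetyl group para to C4. N6 and N9 carry no substituent. C8 carries one hydrogen. C1 carries two hydrogens and is the methylene end of the vinyl group. The benzene ring and the acetyl group are drawn alike on both sides of the arrow.

Which bonds change, and how? C4-C1 is the one bond that forms, and it joins the two ends of the chain. No bond breaks. N9-C8 rises to a double bond. C8-C1 drops to a single bond. C4-N6, drawn triple in the reactant, is drawn double in the product. N9-N6 is drawn single on both sides of the arrow.

What is new in the product? `CC(=O)c1ccc([C:4]2=[N:6][N:9]=[CH:8][CH2:1]2)cc1` holds a new five-membered ring, in which C1 is a methylene group between C4 and C8. C4 keeps the benzene ring, and C8 keeps its hydrogen. N6 and N9 are neutral as drawn.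

Electronic energies in the gas phase, barriers from the reactant at its lowest located minimum; both levels on geometries from B3LYP-D3(BJ)/def2-SVP.

The barrier of this step: 19.0 kcal/mol at M06-2X/def2-TZVP; 13.9 kcal/mol at ωB97M-V/def2-TZVP; the move, -5.1 kcal/mol.

That move has a median of -4.1 kcal/mol in its class (100 steps computed alike) and runs from -5.1 kcal/mol to -3.7 kcal/mol in eight of ten: this step lies at the lower edge of that span.

The barrier at M06-2X/def2-TZVP with the class's median added came within 1.0 kcal/mol of the barrier at ωB97M-V/def2-TZVP in eight of ten or more of these steps: allow for as much on a next step of the class.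

For this step the sum is 14.9 kcal/mol and the barrier at ωB97M-V/def2-TZVP 13.9 kcal/mol: 1.0 kcal/mol apart, within the allowance; taken as it is, the barrier at M06-2X/def2-TZVP misses that at ωB97M-V/def2-TZVP by 5.1 kcal/mol; this step is one of the 100 steps counted.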